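`Fc1c(F)c(F)c(/[CH:4]=[CH:2]/[CH2:9][SiH3:3])c(F)c1F>>Fc1c(F)c(F)c([C@H:4]([CH:2]=[CH2:9])[SiH3:3])c(F)c1F`

`FC(F)(F)c1ccc(/[CH:4]=[CH:2]/[CH2:9][SiH3:3])cc1>>FC(F)(F)c1ccc([C@@H:4]([CH:2]=[CH2:9])[SiH3:3])cc1`

Read from left to right, both reactions drawn here are of one class: each is a 1,3-silyl shift of an allylsilane.

What stays the same in the pentafluorophenyl member and the 4-(trifluoromethyl)phenyl member is the reacting frame: a chain of three carbon atoms, C4, C2 and C9, with a double bond between C4 and C2 and a silyl group, centred on the silicon atom Si3, attached to the methylene carbon C9. Each reactant is an allylsilane that bears an aryl ring on the alkene carbon C4. In both reactions the Si3-C4 bond forms and the Si3-C9 bond breaks, and the silyl group ends at the opposite end of the three-carbon chain. As drawn, C2-C4 drops to a single bond and C9-C2 rises to a double bond.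

The one group that differs is the aryl ring, and it is bonded directly to C4, the atom at which the new bond to silicon forms. In the pentafluorophenyl member, the ring carries fluorine on all five remaining ring carbons, including the two next to the carbon attached to C4. In the 4-(trifluoromethyl)phenyl member, the ring carries four hydrogen atoms and one trifluoromethyl group, which stands on the ring carbon opposite the one attached to C4. No bond of either ring forms or breaks.

Each product is again an allylsilane. Its C4 is bonded to the aryl ring, Si3, one hydrogen and C2, and C2 and C9 make up a terminal vinyl group.

One set of geometries, from B3LYP-D3(BJ)/def2-SVP, serves both levels; electronic energy and the gas phase apply to every barrier here; at 1.0 kcal/mol or less a gap counts as too close to call; the two barriers have the same kind of zero: the reactant at its lowest located minimum.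

At B3LYP-D3(BJ)/def2-SVP the barrier is 46.4 kcal/mol for the pentafluorophenyl member and 47.5 kcal/mol for the 4-(trifluoromethyl)phenyl member: the two lie 1.1 kcal/mol apart, and the pentafluorophenyl member has the lower barrier.

The barriers at B3LYP-D3(BJ)/def2-TZVP are 45.6 kcal/mol for the pentafluorophenyl member and 46.2 kcal/mol for the 4-(trifluoromethyl)phenyl member; at 0.6 kcal/mol apart the two are too close to call.

With the change of level the pentafluorophenyl member's barrier moves by -0.8 kcal/mol and the 4-(trifluoromethyl)phenyl member's by -1.3 kcal/mol; with its sign, as the 4-(trifluoromethyl)phenyl member's barrier less the pentafluorophenyl member's, the gap reads +1.1 kcal/mol and then +0.6 kcal/mol: a move of 0.5 kcal/mol.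

Over 245 counted pairs, made of 186 reactions of this class, by size, the median move is 1.3 kcal/mol for a barrier and 0.1 kcal/mol for a gap, and eight gaps of ten move by 0.4 kcal/mol or less; the order that is called at B3LYP-D3(BJ)/def2-SVP, in 158 pairs, stands at B3LYP-D3(BJ)/def2-TZVP in 149, is turned round in none and is too close to call in 9; this pair is one of those counted.

Turning to a further pair of the class, the estimate of the gap at B3LYP-D3(BJ)/def2-TZVP is the gap at B3LYP-D3(BJ)/def2-SVP, to within 0.4 kcal/mol in eight cases of ten; a single barrier is another matter: its median move, 1.3 kcal/mol, is at least twice the gap's, 0.1 kcal/mol; how true either level is lies outside these numbers.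

This pair's own move of the gap, 0.5 kcal/mol, lies beyond the 0.4 kcal/mol that covers eight cases of ten; the order of the two is called at B3LYP-D3(BJ)/def2-SVP and too close to call at B3LYP-D3(BJ)/def2-TZVP.

How often such an estimate holds was counted on some computed cases of the class; for further cases it may hold less often.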